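The structure is `c1ccc(CC[CH2:9][C@@H:6]2[NH:2][C@H:8]([c:5]3ccccc3)[CH2:3][CH2:1][CH2:4]2)cc1`. Begin at the phenyl ring at the far end of the tail. A saturated carbon chain leaves this ring and ends in the methylene C9, and C9 is bonded to C6, a stereocentre of the saturated ring. From C6 the walk goes on through N2, which carries H2, to C8, the other stereocentre, and C8 bears the phenyl ring entered at C5. No bond forms or breaks: this is a piperidine ring leaving its chair. The atoms that move are the ring members, read round as C6-C4-C1-C3-C8-N2, with C4, C1 and C3 as bare methylene groups and N2 as a secondary amine nitrogen. The tail on C6 and the aryl group on C8 flank N2, each on a ring carbon bonded to it. Both phenyl rings lie outside the moving part, as does the chain, and they are carried along with it. OrbMol v2 (a neural network potential) gave the energies and structures.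

The drawing leaves several matters open. How do C9, C5 and H2 stand on the ring at the start? What shape does the ring reach when it leaves its starting form? Does the depth of the pucker alter along the way, and does the geometry at N2 alter with it? What does the journey cost in energy?

C9 on C6 is equatorial, C5 on C8 is equatorial and H2 on N2 is axial in the starting chair. The two minima are a chair and a boat-like form. The ring's puckering amplitude goes from 0.57 Å in the chair to 0.57 Å at the saddle and to 0.76 Å in the boat-like form. The angle sum at N2 goes from about 330° in the chair to 329° in the transition structure and to about 330° in the boat-like form. The potential was trained to match ωB97M-V/def2-TZVPD. The energies belong to the same path. Numbers mean gas-phase electronic energy, measured from the first minimum. The ring crosses a barrier of 9.9 kcal/mol. The path started from one initial conformer. The second minimum sits 6.3 kcal/mol above the first. From the boat-like form the ring meets a barrier of 3.6 kcal/mol for the way back. Other ways out of this chair, and the other chair, were not computed.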